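In `C=[CH:4][CH:7]=O.C/[CH:2]=[CH:9]\N>>C=[CH:4][C@H:2](C)[C@H:9](N)[CH:7]=O`, with C9-C7 and C2-C4 to be made and C7-C4 to be broken, how high is the barrier of the step, and what margin belongs on it? In this step two carbon-carbon bonds form, a carbon-carbon bond breaks and a carbon-carbon double bond becomes a single bond; the steps of its class, steps that start from two molecules, taken from a public data set and computed anew, all share this pattern of bonds between the same elements. The class takes in which changing bonds share an atom and leaves out all else in a structure; in size the members go up to 10 non-hydrogen atoms. One molecule, `C=[CH:4][CH:7]=O`, is propenal. Its C4 is the inner carbon of the vinyl group, bonded by a double bond to an unlabelled methylene end and carrying one hydrogen; its C7 is the aldehyde carbon, carrying the oxygen by a double bond and one hydrogen; a single bond, C7-C4, joins the two. The other molecule, `C/[CH:2]=[CH:9]\N`, is an enamine. Its C2 carries a methyl group and one hydrogen, its C9 carries an amino group and one hydrogen, and the methyl and amino groups stand cis across the double bond C9-C2. Both molecules are neutral as drawn, and all four reacting atoms are carbon. At the saddle point C2, C4, C7 and C9 make up a ring of four atoms, with C7-C4 and C9-C2 as two of its sides and C9-C7 and C2-C4 as the other two. In this one step C7-C4 breaks, C9-C7 forms, C2-C4 forms and C9-C2 drops to a single bond. What is new in the product, `C=[CH:4][C@H:2](C)[C@H:9](N)[CH:7]=O`, stands at two stereocentres: C2 now bears the methyl group, the vinyl group and C9, and C9 bears the amino group, the formyl group and C2, each with one hydrogen. Measured from the separated molecules, the two barriers share one level, B3LYP-D3(BJ)/def2-SVP, which also gave geometries and harmonic frequencies; each gas counts as ideal, 1 atm, 298.15 K; in this class two molecules meet at the saddle point. A free energy of activation holds more than the electronic barrier: the changes in zero-point energy and thermal enthalpy, and the entropy change times minus the temperature. A correction of +14.8 kcal/mol leads from this step's barrier of 55.3 kcal/mol in electronic energy to 70.1 kcal/mol in free energy. At the saddle point the two partners travel and tumble as one body; the free motion that is lost shows in the entropy term, +15.0 kcal/mol by itself. Four in five of 186 counted steps of the class show a correction from +12.2 kcal/mol to +15.2 kcal/mol, median +13.8 kcal/mol; this step's correction lies inside that range. The rule to carry over: electronic barrier plus 13.8 kcal/mol gives the barrier in free energy, within 1.6 kcal/mol for at least four in five counted steps. 55.3 kcal/mol plus 13.8 kcal/mol makes 69.1 kcal/mol; computed: 70.1 kcal/mol; the gap, 1.0 kcal/mol, lies inside the margin.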